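Given `[S-:1][N+:2]#[C:9]c1ccccc1` and `[CH2:3]=[C:4](C)OCC`, which carbon of the double bond ends up on sulfur? The sulfur-bearing molecule is a chain of sulfur, nitrogen and carbon. S1 carries the formal negative charge, N2 carries the formal positive charge, and C9, triple-bonded to N2, bears the phenyl ring. The other molecule has a double bond between two different carbons. C3 is a methylene end with two hydrogens, and C4 carries a methyl group and an ethoxy group. The two ends of the chain, S1 and C9, can each bond to one carbon of the double bond. Each of the two possible products contains a five-membered ring.

The substituted carbon at sulfur path is drawn as `c1ccc([C:9]#[N+:2][S-:1])cc1.CCO[C:4](C)=[CH2:3]>>CCO[C@@:4]1(C)[S:1][N:2]=[C:9](c2ccccc2)[CH2:3]1`. Here C9-C3 and S1-C4 form, and the substituted carbon C4 ends up on sulfur in `CCO[C@]1(C)CC(c2ccccc2)=NS1`. The substituted carbon at carbon path is drawn as `c1ccc([C:9]#[N+:2][S-:1])cc1.CCO[C:4](C)=[CH2:3]>>CCO[C@@:4]1(C)[C:9](c2ccccc2)=[N:2][S:1][CH2:3]1`. Here C9-C4 and S1-C3 form, and C4 ends up on C9 in `CCO[C@:4]1(C)[CH2:3][S:1][N:2]=[C:9]1c1ccccc1`, with the methylene carbon C3 on sulfur. C9-N2 is a triple bond in the reactant and a double bond in each product. C3-C4 drops to a single bond in each product.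

The fork leaves several questions open. How far have the new bonds come at each transition state? Do the two new bonds of a path move at an even pace? How high is each barrier?

Bond orders are Wiberg bond orders in the IAO basis, at B3LYP-D3(BJ)/def2-SVP. The substituted carbon at sulfur path has C9-C3 and S1-C4 as its new bonds. C9-C3 stands at 33% of its change in bond order at the transition state of the substituted carbon at sulfur path, and S1-C4 stands at 18% of its change in bond order. On average the two forming bonds stand at 25% of their change in bond order. The substituted carbon at carbon path has C9-C4 and S1-C3 as its new bonds. C9-C4 stands at 34% of its change in bond order at the transition state of the substituted carbon at carbon path, and S1-C3 stands at 33% of its change in bond order. On average the two forming bonds stand at 33% of their change in bond order.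

Now the heights of the two barriers. What follows is electronic energy at ωB97M-V/def2-TZVP on geometries from B3LYP-D3(BJ)/def2-SVP in the gas phase, with each barrier counted from the separated molecules, wherever nothing else is named. Setting the two paths side by side, from the substituted carbon at sulfur path to the substituted carbon at carbon path the barrier in electronic energy above the separated molecules at ωB97M-V/def2-TZVP//B3LYP-D3(BJ)/def2-SVP in the gas phase goes up by 4.1 kcal/mol, from 13.1 kcal/mol to 17.2 kcal/mol. With these barriers in hand, the substituted carbon at sulfur path is favoured over the substituted carbon at carbon path, of the paths computed.

What sets the two transition states apart? One question is where each stands along its path. The transition state is early in both paths. Between the two, the mean share of their change in bond order that the two forming bonds have made at the transition state of the substituted carbon at carbon path, 33%, is larger than that at the transition state of the substituted carbon at sulfur path, 25%. Another question is how evenly the new bonds of a path move. The synchronicity at the transition state of the substituted carbon at sulfur path, 0.70, is smaller than that at the transition state of the substituted carbon at carbon path, 0.99. Turning to the two products, the reaction energy in electronic energy between the separate, relaxed molecules of the two sides at ωB97M-V/def2-TZVP//B3LYP-D3(BJ)/def2-SVP in the gas phase on the substituted carbon at sulfur path, -48.5 kcal/mol, is lower than that on the substituted carbon at carbon path, -45.6 kcal/mol. The barriers can also be read at the level of the geometries: the barrier in electronic energy above the separated molecules at B3LYP-D3(BJ)/def2-SVP in the gas phase on the substituted carbon at carbon path, 11.0 kcal/mol, is higher than that on the substituted carbon at sulfur path, 6.4 kcal/mol.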